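`C[C:3](CC#N)=[CH2:8].Fc1c(F)c(F)c([C:9](=[O:2])[O:1][OH:10])c(F)c1F`

Two molecules meet here. In the first, C3 carries a methyl group and a cyanomethyl group and is double-bonded to C8, a bare methylene end. In the second, C9 carries a pentafluorophenyl ring, a carbonyl oxygen O2 and the oxygen O1, and O1 is joined to O10, which bears H10. The step is drawn as `C[C:3](CC#N)=[CH2:8].Fc1c(F)c(F)c([C:9](=[O:2])[O:1][OH:10])c(F)c1F>>C[C@@:3]1(CC#N)[CH2:8][O:10]1.Fc1c(F)c(F)c([C:9]([OH:2])=[O:1])c(F)c1F`. The step drawn here, read from left to right, is an epoxidation of an alkene by a peracid (the Prilezhaev reaction). As drawn, C8-O10, C3-O10 and H10-O2 form, while O10-H10 and O10-O1 break. C8-C3 drops to a single bond, O1-C9 gains double-bond character, and C9-O2 drops to a single bond.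

The forecaster reasoned that the methyl group on C3 would help electrophilic attack on the double bond. It reasoned that the cyano group would partly cancel that help by inductive withdrawal. The forecaster expected the pentafluorophenyl ring to make the peroxide oxygen a better electrophile and to lower the barrier. The forecaster thought that the departing carboxylate would be a better leaving group. The forecaster concluded that the barrier would sit near those of ordinary alkenes, lowered by the fluorinated acyl group. The forecaster expected an exothermic step from trading the weak oxygen-oxygen bond and the carbon-carbon pi bond for two strong carbon-oxygen bonds.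

What follows is electronic energy at ωB97M-V/def2-TZVP on geometries from B3LYP-D3(BJ)/def2-SVP in the gas phase wherever nothing else is named, with each barrier counted from the separated molecules. The calculation gives a barrier of 20.4 kcal/mol in electronic energy above the separated molecules at ωB97M-V/def2-TZVP//B3LYP-D3(BJ)/def2-SVP in the gas phase. The blind forecast of 13.0 kcal/mol for the barrier in electronic energy above the separated molecules at ωB97M-V/def2-TZVP//B3LYP-D3(BJ)/def2-SVP in the gas phase came out 7.4 kcal/mol too low.

The other kinds of energy describe this same saddle point. Next comes a barrier of 20.2 kcal/mol in electronic energy with zero-point energy above the separated molecules at ωB97M-V/def2-TZVP//B3LYP-D3(BJ)/def2-SVP in the gas phase. The enthalpy of activation is the difference in enthalpy between the saddle point and the starting molecules, with zero-point and thermal energy included. Its count comes to a barrier of 20.4 kcal/mol in enthalpy above the separated molecules at ωB97M-V/def2-TZVP//B3LYP-D3(BJ)/def2-SVP in the gas phase. Free energy brings a barrier of 31.2 kcal/mol in free energy (harmonic, 1 atm) above the separated molecules at ωB97M-V/def2-TZVP//B3LYP-D3(BJ)/def2-SVP in the gas phase. The treatment of low modes then leads to a barrier of 33.3 kcal/mol in free energy (low modes after Grimme, 1 atm) above the separated molecules at ωB97M-V/def2-TZVP//B3LYP-D3(BJ)/def2-SVP in the gas phase. A change of standard state leads to a barrier of 29.3 kcal/mol in free energy (harmonic, 1 M) above the separated molecules at ωB97M-V/def2-TZVP//B3LYP-D3(BJ)/def2-SVP in the gas phase. Both changes at once give a barrier of 31.4 kcal/mol in free energy (low modes after Grimme, 1 M) above the separated molecules at ωB97M-V/def2-TZVP//B3LYP-D3(BJ)/def2-SVP in the gas phase.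

The two partners also form a complex at the reactant end of the path, and this minimum offers a second zero. From it the calculation has a barrier of 24.6 kcal/mol in electronic energy above the complex of the two partners at ωB97M-V/def2-TZVP//B3LYP-D3(BJ)/def2-SVP in the gas phase. The saddle point also shows a barrier of 25.1 kcal/mol in free energy (harmonic, 1 M) above the complex of the two partners at ωB97M-V/def2-TZVP//B3LYP-D3(BJ)/def2-SVP in the gas phase. The distance between the two zeros is a question of its own. Counted from the complex of the two partners the barrier in electronic energy at B3LYP-D3(BJ)/def2-SVP in the gas phase is 7.2 kcal/mol higher than counted from the separated molecules. Keep basis-set superposition in mind: with a double-zeta basis, partners that sit close use each other's basis functions, so the complex and the saddle point both come out a few kcal/mol too low relative to the separated molecules.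

The step shows a reaction energy of -52.4 kcal/mol in electronic energy between the separate, relaxed molecules of the two sides at ωB97M-V/def2-TZVP//B3LYP-D3(BJ)/def2-SVP in the gas phase. The blind forecast of -50.0 kcal/mol for the reaction energy in electronic energy between the separate, relaxed molecules of the two sides at ωB97M-V/def2-TZVP//B3LYP-D3(BJ)/def2-SVP in the gas phase came out 2.4 kcal/mol too high. The path spans a reaction energy of -59.1 kcal/mol in electronic energy between the minima at the two ends of the path at ωB97M-V/def2-TZVP//B3LYP-D3(BJ)/def2-SVP in the gas phase. The geometry level gives a reaction energy of -58.7 kcal/mol in electronic energy between the minima at the two ends of the path at B3LYP-D3(BJ)/def2-SVP in the gas phase.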